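In `C/[CH:6]=[N+:5](/C)[O-:9]` the reacting carbon C6 carries a methyl group and a hydrogen, and it is drawn with a double bond to N5. N5 bears a positive formal charge and a methyl group of its own, and its other neighbour, O9, bears the negative charge. In `NC(=O)[CH:3]=[CH2:8]` the double bond C3-C8 has an unsubstituted methylene end, C8, while C3 carries the primary amide group.

What has to happen between these two molecules? The product `C[C@@H:6]1[N:5](C)[O:9][CH2:8][C@H:3]1C(N)=O` gives the answer. C6-C3 forms and O9-C8 forms, so the carbon end of the first molecule meets the amide-bearing carbon and the oxygen end meets the methylene carbon. C6-N5 drops to a single bond, and C3-C8 drops to a single bond as well. The formal charges on N5 and O9 are gone in the product, which is drawn as a saturated ring with nitrogen and oxygen side by side.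

What does the saddle point look like? In the optimised structure the reacting atoms C6, N5, O9, C8 and C3 make up a ring of five atoms, the approach is endo, and the amide partner is s-cis. This structure and the minima on both sides were optimised at B3LYP-D3(BJ)/def2-SVP in the gas phase; every other level below is a single point on those structures.

How high is the saddle point at the level of the geometries? A convention comes before the number: what follows is electronic energy at B3LYP-D3(BJ)/def2-SVP in the gas phase wherever nothing else is named, with each barrier counted from the separated molecules. The calculation gives a 3.2 kcal/mol barrier in electronic energy above the separated molecules at B3LYP-D3(BJ)/def2-SVP in the gas phase. The ring closure comes with a reaction energy of -28.1 kcal/mol in electronic energy between the separate, relaxed molecules of the two sides at B3LYP-D3(BJ)/def2-SVP in the gas phase.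

What does another basis set of like size give with the name of the functional kept? The single points yield a 2.8 kcal/mol barrier in electronic energy above the separated molecules at B3LYP-D3(BJ)/6-31G(d)//B3LYP-D3(BJ)/def2-SVP in the gas phase. Set against the starting value, in electronic energy in the gas phase, the change from B3LYP-D3(BJ)/def2-SVP to B3LYP-D3(BJ)/6-31G(d)//B3LYP-D3(BJ)/def2-SVP moves the barrier, counted from the separated molecules, by 0.3 kcal/mol, which counts as about the same.

What comes out at the range-separated level with the original basis set? Here the result is a 5.3 kcal/mol barrier in electronic energy above the separated molecules at ωB97X-D/def2-SVP//B3LYP-D3(BJ)/def2-SVP in the gas phase. Put as a shift, in electronic energy in the gas phase, the change from B3LYP-D3(BJ)/def2-SVP to ωB97X-D/def2-SVP//B3LYP-D3(BJ)/def2-SVP raises the barrier, counted from the separated molecules, by 2.1 kcal/mol. The product side is found with a reaction energy of -34.7 kcal/mol in electronic energy between the separate, relaxed molecules of the two sides at ωB97X-D/def2-SVP//B3LYP-D3(BJ)/def2-SVP in the gas phase.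

Two levels with the triple-zeta basis set remain. How does the saddle point stand at the next of them? The single points give a 6.7 kcal/mol barrier in electronic energy above the separated molecules at PBE0-D3(BJ)/def2-TZVP//B3LYP-D3(BJ)/def2-SVP in the gas phase. Against the level of the geometries, in electronic energy in the gas phase, the change from B3LYP-D3(BJ)/def2-SVP to PBE0-D3(BJ)/def2-TZVP//B3LYP-D3(BJ)/def2-SVP raises the barrier, counted from the separated molecules, by 3.5 kcal/mol. For the whole step this means a reaction energy of -29.6 kcal/mol in electronic energy between the separate, relaxed molecules of the two sides at PBE0-D3(BJ)/def2-TZVP//B3LYP-D3(BJ)/def2-SVP in the gas phase.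

And at the remaining level? The answer is an 8.7 kcal/mol barrier in electronic energy above the separated molecules at ωB97M-V/def2-TZVP//B3LYP-D3(BJ)/def2-SVP in the gas phase, beside a reaction energy of -31.1 kcal/mol in electronic energy between the separate, relaxed molecules of the two sides at ωB97M-V/def2-TZVP//B3LYP-D3(BJ)/def2-SVP in the gas phase. As for the shift, in electronic energy in the gas phase, the change from B3LYP-D3(BJ)/def2-SVP to ωB97M-V/def2-TZVP//B3LYP-D3(BJ)/def2-SVP raises the barrier, counted from the separated molecules, by 5.5 kcal/mol.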